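Notes to self on one cycloaddition step, `Cl[C:4]([CH:1]=[CH2:9])=[CH2:8].O=C[CH:5]=[CH2:7]>>O=C[C@H:5]1[CH2:8][C:4](Cl)=[CH:1][CH2:9][CH2:7]1`. Start with what sits where. In the diene `Cl[C:4]([CH:1]=[CH2:9])=[CH2:8]` the chlorine is on C4, an inner carbon, next to the methylene end C8; the other methylene end is C9, attached to C1. In the partner `O=C[CH:5]=[CH2:7]` the aldehyde group is on C5, and C7 is the free methylene end. The bonds C9-C7 and C8-C5 form, so a six-membered ring closes. C9-C1, C4-C8 and C7-C5 each drop to a single bond. C1-C4 rises to a double bond. The product is `O=C[C@@H]1CCC=C(Cl)C1`. The saddle point has the reacting atoms in a ring of six and is endo, with the aldehyde carbonyl group s-cis to the reacting C7-C5 double bond.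

Before any number, the blind view from the structures. The forecaster reasoned that the chlorine both donates through its lone pairs and pulls by induction, so that its net help to the diene should be mild. The forecaster judged that this way of pairing the ends is not the electronically best one, so it expected a barrier somewhat above that of a plain unsubstituted diene. For the reaction energy the forecaster argued that two pi bonds are traded for two sigma bonds, so the step should run strongly toward the product.

Convention for what comes next: energies are given in electronic energy at ωB97M-V/def2-TZVP//B3LYP-D3(BJ)/def2-SVP in the gas phase, unless something else is named, and a barrier is counted from the separated molecules. For this saddle point the calculation finds a barrier in electronic energy above the separated molecules at ωB97M-V/def2-TZVP//B3LYP-D3(BJ)/def2-SVP in the gas phase that comes to 17.4 kcal/mol. The blind forecast of 19.5 kcal/mol for the barrier in electronic energy above the separated molecules at ωB97M-V/def2-TZVP//B3LYP-D3(BJ)/def2-SVP in the gas phase was 2.1 kcal/mol too high. On the energy of the product side, the blind forecast of -38.0 kcal/mol for the reaction energy in electronic energy between the separate, relaxed molecules of the two sides at ωB97M-V/def2-TZVP//B3LYP-D3(BJ)/def2-SVP in the gas phase was 8.6 kcal/mol too high.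

Now the same saddle point in other kinds of energy. Zero-point energy is the vibrational energy that a molecule keeps even in its lowest vibrational state. With it included one gets a barrier in electronic energy with zero-point energy above the separated molecules at ωB97M-V/def2-TZVP//B3LYP-D3(BJ)/def2-SVP in the gas phase that comes to 19.5 kcal/mol. The next kind is a barrier in enthalpy above the separated molecules at ωB97M-V/def2-TZVP//B3LYP-D3(BJ)/def2-SVP in the gas phase that comes to 18.5 kcal/mol. Then comes a barrier in free energy (harmonic, 1 atm) above the separated molecules at ωB97M-V/def2-TZVP//B3LYP-D3(BJ)/def2-SVP in the gas phase that comes to 32.4 kcal/mol. Treating the low modes differently leaves a barrier in free energy (low modes after Grimme, 1 atm) above the separated molecules at ωB97M-V/def2-TZVP//B3LYP-D3(BJ)/def2-SVP in the gas phase that comes to 32.8 kcal/mol. With the other standard state the harmonic value is a barrier in free energy (harmonic, 1 M) above the separated molecules at ωB97M-V/def2-TZVP//B3LYP-D3(BJ)/def2-SVP in the gas phase that comes to 30.5 kcal/mol.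

Other levels on unchanged geometries: keeping the structures of the saddle point and of the minima on both sides as B3LYP-D3(BJ)/def2-SVP gave them, the barrier in electronic energy above the separated molecules in the gas phase is 10.5 kcal/mol at B3LYP-D3(BJ)/def2-SVP, 16.3 kcal/mol at M06-2X/def2-TZVP, 11.5 kcal/mol at PBE0-D3(BJ)/def2-TZVP, 16.7 kcal/mol at ωB97X-D/6-311+G(d,p) and 17.4 kcal/mol at ωB97M-V/def2-TZVP. As shifts, set against B3LYP-D3(BJ)/def2-SVP, M06-2X/def2-TZVP//B3LYP-D3(BJ)/def2-SVP raises the barrier, counted from the separated molecules, by 5.8 kcal/mol, both in electronic energy in the gas phase. Likewise, set against B3LYP-D3(BJ)/def2-SVP, PBE0-D3(BJ)/def2-TZVP//B3LYP-D3(BJ)/def2-SVP raises the barrier, counted from the separated molecules, by 1.1 kcal/mol, both in electronic energy in the gas phase. And set against B3LYP-D3(BJ)/def2-SVP, ωB97X-D/6-311+G(d,p)//B3LYP-D3(BJ)/def2-SVP raises the barrier, counted from the separated molecules, by 6.3 kcal/mol, both in electronic energy in the gas phase.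

The media close the notes. For acetonitrile, going from the gas phase to a conductor-like polarizable continuum model of acetonitrile at B3LYP-D3(BJ)/def2-SVP, in electronic energy, moves the barrier, counted from the separated molecules, by 0.7 kcal/mol, which counts as about the same, while going from the gas phase to the SMD (solvation model based on density) continuum model of acetonitrile at B3LYP-D3(BJ)/def2-SVP, in electronic energy, lowers the barrier, counted from the separated molecules, by 1.3 kcal/mol. For toluene, going from the gas phase to a conductor-like polarizable continuum model of toluene at B3LYP-D3(BJ)/def2-SVP, in electronic energy, moves the barrier, counted from the separated molecules, by 0.3 kcal/mol, which counts as about the same, and going from the gas phase to the SMD (solvation model based on density) continuum model of toluene at B3LYP-D3(BJ)/def2-SVP, in electronic energy, moves the barrier, counted from the separated molecules, by 0.5 kcal/mol, which counts as about the same.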